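`COC(=O)C[C:9]#[N+:3][C-:2](C)[CH:7]=[CH2:4]`

One group is exchanged between the two structures, the group on C9: a (methoxycarbonyl)methyl group in one member, a 4-cyanophenyl group in the other. The (methoxycarbonyl)methyl member reacts as `COC(=O)C[C:9]#[N+:3][C-:2](C)[CH:7]=[CH2:4]>>COC(=O)C[C:9]1=[N:3][C:2](C)=[CH:7][CH2:4]1`, the 4-cyanophenyl member as `C[C-:2]([CH:7]=[CH2:4])[N+:3]#[C:9]c1ccc(C#N)cc1>>C[C:2]1=[CH:7][CH2:4][C:9](c2ccc(C#N)cc2)=[N:3]1`. In the first case C9 carries a methylene carbon that bears the ester group. In the second case C9 carries a benzene ring with a cyano group at the position opposite the point of attachment.

The rest of the two reactants is identical. C9 is triply bonded to N3, which bears a formal positive charge, and N3 is joined to C2, which bears a formal negative charge, a methyl group and a two-carbon vinyl unit, C7 and C4. As drawn, C9-C4 forms, and the product has a five-membered ring. C7-C4 drops to a single bond, C9-N3 drops to a double bond and C2-C7 rises to a double bond. The varied group stands directly on C9, an atom that gains a bond in the step.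

What does the exchange do to the barrier? What does it do at the transition state? Where does each reaction end?

For the energies, the level is ωB97M-V/def2-TZVP//B3LYP-D3(BJ)/def2-SVP in the gas phase, the energies are given in electronic energy and a barrier is counted from the reactant at its lowest located minimum, unless something else is named. In the calculation, from the 4-cyanophenyl member to the (methoxycarbonyl)methyl member the barrier in electronic energy above the reactant at its lowest located minimum at ωB97M-V/def2-TZVP//B3LYP-D3(BJ)/def2-SVP in the gas phase goes up by 1.1 kcal/mol, from 9.1 kcal/mol to 10.2 kcal/mol.

Now the two saddle points, where the bond orders are of Wiberg's kind, in the IAO basis and the charges are IAO charges, at B3LYP-D3(BJ)/def2-SVP. As for their place on the path, the transition state is early in both members. The bond to ask about is C9-C4, which ends on the atom that carries the varied group. How far has this bond come in each member, and what charge sits on each of its two carbons? The optimised structures answer together: the two members are about the same in the share of its change in bond order that C9-C4 has made, the charge on C9 and the charge on C4, all at the transition state.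

Each reaction ends in its ring product, and there the reaction energy in electronic energy between the reactant and the product, each at its lowest located minimum at ωB97M-V/def2-TZVP//B3LYP-D3(BJ)/def2-SVP in the gas phase for the (methoxycarbonyl)methyl member, -51.7 kcal/mol, is higher than that for the 4-cyanophenyl member, -53.2 kcal/mol.

One comparison of the two barriers remains: the barrier in electronic energy above the reactant at its lowest located minimum at B3LYP-D3(BJ)/def2-SVP in the gas phase for the 4-cyanophenyl member, 11.6 kcal/mol, and that for the (methoxycarbonyl)methyl member, 12.6 kcal/mol, are about the same.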